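`c1csc([C:8]#[N+:1][O-:4])c1.N#C/[CH:6]=[CH:7]/Cl`

The question: how high is the barrier of the step below, and what becomes of that number when the kind of energy or the level of theory changes?

The bonds change in a ring of five atoms at the transition state: C8, N1 and O4 of the nitrile oxide, and C6 and C7 of the alkene. The step as drawn is `c1csc([C:8]#[N+:1][O-:4])c1.N#C/[CH:6]=[CH:7]/Cl>>N#C[C@H:6]1[O:4][N:1]=[C:8](c2cccs2)[C@@H:7]1Cl`. The step drawn here, read from left to right, is a 1,3-dipolar cycloaddition of a nitrile oxide to an alkene. Two bonds form, C8-C7 and O4-C6. C7-C6 drops to a single bond. C8-N1, drawn triple on the left, is drawn double on the right. C8 carries the thiophene ring throughout, C6 the cyano group and C7 the chlorine.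

How high is the climb from the separated molecules to the saddle point? What does each kind of energy make of it? What do other levels make of it on the same geometries? And where does the step lead?

The setting, unless another is named: electronic energy, ωB97M-V/def2-TZVP//B3LYP-D3(BJ)/def2-SVP, the gas phase, with a barrier measured from the separated molecules. For the bare electronic energy, the calculation gives a barrier of 14.5 kcal/mol at ωB97M-V/def2-TZVP//B3LYP-D3(BJ)/def2-SVP in the gas phase, in electronic energy, above the separated molecules.

Zero-point energy is the next term to bring in. With it, the step has a barrier of 15.2 kcal/mol at ωB97M-V/def2-TZVP//B3LYP-D3(BJ)/def2-SVP in the gas phase, in electronic energy with zero-point energy, above the separated molecules. At B3LYP-D3(BJ)/def2-SVP in the gas phase, electronic energy with zero-point energy in place of electronic energy moves the barrier, counted from the separated molecules, by 0.7 kcal/mol: the two values count as about the same.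

The enthalpy of activation is the enthalpy of the saddle point minus that of the reactants, that is, the electronic energy difference with zero-point energy, thermal energy and the pressure-volume term included. The saddle point then stands at a barrier of 14.7 kcal/mol at ωB97M-V/def2-TZVP//B3LYP-D3(BJ)/def2-SVP in the gas phase, in enthalpy, above the separated molecules. At B3LYP-D3(BJ)/def2-SVP in the gas phase, enthalpy in place of electronic energy moves the barrier, counted from the separated molecules, by 0.2 kcal/mol: the two values count as about the same.

Free energy comes next, in its harmonic form. The step now carries a barrier of 27.7 kcal/mol at ωB97M-V/def2-TZVP//B3LYP-D3(BJ)/def2-SVP in the gas phase, in free energy (harmonic, 1 atm), above the separated molecules. For comparison, at B3LYP-D3(BJ)/def2-SVP in the gas phase, free energy (harmonic, 1 atm) in place of electronic energy raises the barrier, counted from the separated molecules, by 13.2 kcal/mol.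

The treatment of the low modes is the next choice. This choice yields a barrier of 28.7 kcal/mol at ωB97M-V/def2-TZVP//B3LYP-D3(BJ)/def2-SVP in the gas phase, in free energy (low modes after Grimme, 1 atm), above the separated molecules. Beside it, at B3LYP-D3(BJ)/def2-SVP in the gas phase, free energy (low modes after Grimme, 1 atm) in place of electronic energy raises the barrier, counted from the separated molecules, by 14.2 kcal/mol.

The standard state is the last choice on this scale. The harmonic value becomes a barrier of 25.8 kcal/mol at ωB97M-V/def2-TZVP//B3LYP-D3(BJ)/def2-SVP in the gas phase, in free energy (harmonic, 1 M), above the separated molecules. Alongside it, at B3LYP-D3(BJ)/def2-SVP in the gas phase, free energy (harmonic, 1 M) in place of electronic energy raises the barrier, counted from the separated molecules, by 11.3 kcal/mol. The value with the treated low modes becomes a barrier of 26.8 kcal/mol at ωB97M-V/def2-TZVP//B3LYP-D3(BJ)/def2-SVP in the gas phase, in free energy (low modes after Grimme, 1 M), above the separated molecules. In the same comparison, at B3LYP-D3(BJ)/def2-SVP in the gas phase, free energy (low modes after Grimme, 1 M) in place of electronic energy raises the barrier, counted from the separated molecules, by 12.3 kcal/mol.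

Now the kind of energy stays electronic, the geometries stay put, and only the level varies. On the geometries optimised at B3LYP-D3(BJ)/def2-SVP, the saddle point's and those of the minima on both sides, the barrier in electronic energy above the separated molecules in the gas phase comes to 9.8 kcal/mol at B3LYP-D3(BJ)/def2-SVP, 16.8 kcal/mol at B3LYP/6-31G(d), 8.4 kcal/mol at B3LYP-D3(BJ)/6-31G(d), 12.9 kcal/mol at B3LYP-D3(BJ)/def2-TZVP and 14.5 kcal/mol at ωB97M-V/def2-TZVP. Set against the geometry's own level, going from B3LYP-D3(BJ)/def2-SVP to B3LYP/6-31G(d)//B3LYP-D3(BJ)/def2-SVP, in electronic energy in the gas phase, raises the barrier, counted from the separated molecules, by 7.0 kcal/mol. Likewise, going from B3LYP-D3(BJ)/def2-SVP to B3LYP-D3(BJ)/6-31G(d)//B3LYP-D3(BJ)/def2-SVP, in electronic energy in the gas phase, lowers the barrier, counted from the separated molecules, by 1.4 kcal/mol. In the same way, going from B3LYP-D3(BJ)/def2-SVP to B3LYP-D3(BJ)/def2-TZVP//B3LYP-D3(BJ)/def2-SVP, in electronic energy in the gas phase, raises the barrier, counted from the separated molecules, by 3.1 kcal/mol.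

Where does the step lead? The step ends with a -27.7 kcal/mol reaction energy at B3LYP-D3(BJ)/def2-SVP in the gas phase, in electronic energy, between the minima at the two ends of the path. The step has a -38.3 kcal/mol reaction energy at ωB97M-V/def2-TZVP//B3LYP-D3(BJ)/def2-SVP in the gas phase, in electronic energy, between the minima at the two ends of the path.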